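`CC/[C:8](=[CH:4]/[CH:1]=[CH2:9])[CH:2]=[CH2:3]`

Notes to self on one ring closure. Start with the groups: a single ethyl group, on C8, and hydrogens on every other carbon of the chain, as drawn here: `CC/[C:8](=[CH:4]/[CH:1]=[CH2:9])[CH:2]=[CH2:3]>>CC[C:8]1=[CH:2][CH2:3][CH2:9][CH:1]=[CH:4]1`.

Reading the left side along the chain gives C3, C2, C8, C4, C1, C9: six carbons, three double bonds, two single bonds between them. The double bonds are C2-C3, C4-C8 and C1-C9. C3 and C9 are the methylene ends, with two hydrogens each. C2, C4 and C1 carry one hydrogen each. C8 carries none, and its remaining bond goes to the ethyl group.

The central double bond has a drawn configuration, and it is worth checking. Across C4-C8, C1 and C2 are cis, and the ethyl group is trans to C1. So both vinyl arms stand on the same side of that double bond, and their methylene ends can reach each other.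

Now the bookkeeping. C9-C3 forms, and that is the one new bond of the step; nothing breaks. This closes a six-membered ring made of all six chain carbons, with the ethyl group outside it on C8. The rest is a reshuffling of the double bonds, so this is an electrocyclic ring closure, a triene going to a cyclohexadiene. C1-C4 rises to a double bond and C8-C2 rises to a double bond. C9-C1, C4-C8 and C2-C3 each drop to a single bond. On the right side, then, the two ring double bonds are joined through the single bond C4-C8, and C3 and C9 are neighbouring methylene groups. No atom bears a formal charge on either side.

How high is the barrier to this closure?

No structure was relaxed in a solvent: each number there rests on single points at the gas-phase geometries and is set against the gas phase; energies are electronic, at B3LYP-D3(BJ)/def2-SVP, the barrier counted from the minimum at the reactant end of the path; 0.5 kcal/mol or less counts as about the same. The calculation finds a barrier of 19.6 kcal/mol in the gas phase for this ring closure. The conductor-like model lowers the barrier by 0.1 kcal/mol in acetonitrile and lowers it by 0.1 kcal/mol in toluene: both count as about the same as in the gas phase. SMD lowers the barrier by 0.6 kcal/mol in acetonitrile and lowers it by 0.5 kcal/mol in toluene: the second counts as about the same as in the gas phase. For each solvent the two continuum models, the conductor-like one and SMD, give barriers within 0.5 kcal/mol of each other. By charge is meant the IAO charge. The labelled atoms are the six chain carbons C1, C2, C3, C4, C8 and C9: C9-C3 forms, C1-C4 and C8-C2 rise to double bonds, and C9-C1, C4-C8 and C2-C3 drop to single bonds. The labelled atoms bear about as much charge, whatever its sign, at the transition state as at the reactant end of the path. Of every 100 steps computed alike whose labelled atoms bear about as much charge, signs aside, at the transition state, acetonitrile in the conductor-like model lowers the barrier in 48, leaves it about the same in 35 and raises it in 17: this step is one of the 35 with about the same barrier; in SMD acetonitrile lowers this step's barrier.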